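`CCC[C@@H:9]1[CH2:3][CH:2]=[N:1]1`

Which bonds have to be made and broken among C3-C9, C3-C2, N1-C9 and C2-N1 in `CCC[C@@H:9]1[CH2:3][CH:2]=[N:1]1>>CCC/[CH:9]=[N:1]/[CH:2]=[CH2:3]`?

The step drawn here, read from left to right, is a four-electron ring opening of a 1-azetine.

What does the reactant hold? Its ring has four members: N1, C2, C3 and C9, with C9 joined back to N1. The ring carries one double bond, between N1 and C2. C2 bears one hydrogen, C3 bears two, and N1 bears none.

What sits on the ring beyond these atoms and their hydrogens? C9 bears one hydrogen and a propyl chain, and it is the one stereocentre drawn in the reactant. None of the bonds of the propyl chain changes, and every atom keeps its hydrogens.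

Which bond is broken? C3-C9 breaks. It is a ring bond, so the ring opens, and no bond joins C3 and C9 in the product. N1 stays joined to both C2 and C9.

Is a bond made between atoms that were apart? None is: each of the other changes lies on a bond already drawn in the reactant.

What do those three bonds become? C3-C2 rises to a double bond, N1-C9 rises to a double bond, and C2-N1 drops to a single bond. The product is an open chain that holds these two double bonds, linked through N1. C3 is now a methylene end. C9 is no longer a stereocentre, and the propyl chain and C2 are drawn on opposite sides of N1-C9.

B3LYP-D3(BJ)/def2-SVP, gas phase, for energies, geometries and harmonic frequencies alike; in this class one molecule passes through the saddle point, and both barriers count from the reactant at its lowest located minimum. Added here is the change in zero-point energy, the energy that a molecule's vibrations keep even at absolute zero. In electronic energy 31.6 kcal/mol, with zero-point energy 29.7 kcal/mol: this reaction's correction comes to -1.9 kcal/mol. Over 329 counted reactions of the class: a median of -1.8 kcal/mol, -2.1 kcal/mol to -1.5 kcal/mol for four in five. A margin of 0.3 kcal/mol around the electronic barrier less 1.8 kcal/mol took in at least four in five of these reactions: keep it for a further reaction. Here: 31.6 kcal/mol less 1.8 kcal/mol leaves 29.8 kcal/mol, against 29.7 kcal/mol computed: 0.1 kcal/mol apart, inside the margin.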